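`O=[c:9]1[o:8][n:2][c:6](-[c:3]2ccc(Cl)nc2)[o:5]1`

The reactant is a five-membered ring that carries a carbonyl group. In it, C6 bears a chloropyridyl group through C3 and is bonded to O5 and N2, N2 is bonded to O8, and C9 stands between O8 and O5 and carries the carbonyl oxygen. The reaction as drawn is `O=[c:9]1[o:8][n:2][c:6](-[c:3]2ccc(Cl)nc2)[o:5]1>>O=[C:9]=[O:8].Clc1cc[c:3]([N:2]=[C:6]=[O:5])cn1`. As drawn, from left to right, this step is a loss of carbon dioxide from a dioxazolone to an isocyanate (the Lossen type). The bond C3-N2 forms, while C3-C6, N2-O8 and C9-O5 break. C6-O5 rises to a double bond, and O8-C9 rises to a double bond.

The forecaster reasoned that carbon dioxide was an exceptionally stable fragment. The forecaster argued that the isocyanate would gain strong cumulated double bonds. The forecaster mistakenly counted only a weak nitrogen-oxygen bond as spent by the reactant, though C3-C6 and C9-O5 break too. The forecaster concluded that the step should be exothermic. The forecaster judged that the weak nitrogen-oxygen bond would set the barrier. The chloropyridyl group should give the migration no strong assistance. The new carbon-nitrogen sigma bond and carbon-oxygen pi bonds should develop concurrently, which should keep the saddle point below the cost of the three cleavages.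

Energies are given in electronic energy at ωB97M-V/def2-TZVP//B3LYP-D3(BJ)/def2-SVP in the gas phase, unless something else is named, and a barrier is counted from the reactant at its lowest located minimum. The saddle point stands at a barrier in electronic energy above the reactant at its lowest located minimum at ωB97M-V/def2-TZVP//B3LYP-D3(BJ)/def2-SVP in the gas phase that comes to 44.5 kcal/mol. The blind forecast of 36.0 kcal/mol for the barrier in electronic energy above the reactant at its lowest located minimum at ωB97M-V/def2-TZVP//B3LYP-D3(BJ)/def2-SVP in the gas phase came out 8.5 kcal/mol too low.

The ladder of energies starts from that bare value. Its next rung is a barrier in electronic energy with zero-point energy above the reactant at its lowest located minimum at ωB97M-V/def2-TZVP//B3LYP-D3(BJ)/def2-SVP in the gas phase that comes to 41.3 kcal/mol. Enthalpy brings a barrier in enthalpy above the reactant at its lowest located minimum at ωB97M-V/def2-TZVP//B3LYP-D3(BJ)/def2-SVP in the gas phase that comes to 42.0 kcal/mol. The free energy of activation is the difference in Gibbs free energy between the saddle point and the reactant, the quantity that enters a rate constant. The calculation arrives here at a barrier in free energy (harmonic, 1 atm) above the reactant at its lowest located minimum at ωB97M-V/def2-TZVP//B3LYP-D3(BJ)/def2-SVP in the gas phase that comes to 40.0 kcal/mol. The treatment of the low modes leads to a barrier in free energy (low modes after Grimme, 1 atm) above the reactant at its lowest located minimum at ωB97M-V/def2-TZVP//B3LYP-D3(BJ)/def2-SVP in the gas phase that comes to 40.4 kcal/mol. The standard state comes in with a barrier in free energy (harmonic, 1 M) above the reactant at its lowest located minimum at ωB97M-V/def2-TZVP//B3LYP-D3(BJ)/def2-SVP in the gas phase that comes to 40.0 kcal/mol and a barrier in free energy (low modes after Grimme, 1 M) above the reactant at its lowest located minimum at ωB97M-V/def2-TZVP//B3LYP-D3(BJ)/def2-SVP in the gas phase that comes to 40.4 kcal/mol.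

Turning to the methods, the barrier in electronic energy above the reactant at its lowest located minimum in the gas phase, always with the saddle point and the minima on both sides as optimised at B3LYP-D3(BJ)/def2-SVP, comes to 42.0 kcal/mol at B3LYP-D3(BJ)/def2-SVP, 41.5 kcal/mol at B3LYP/6-31G(d), 46.9 kcal/mol at PBE0-D3(BJ)/def2-TZVP, 48.8 kcal/mol at ωB97X-D/def2-SVP and 44.5 kcal/mol at ωB97M-V/def2-TZVP. Taking them in turn, set against B3LYP-D3(BJ)/def2-SVP, B3LYP/6-31G(d)//B3LYP-D3(BJ)/def2-SVP moves the barrier, counted from the reactant at its lowest located minimum, by 0.5 kcal/mol, which counts as about the same, both in electronic energy in the gas phase. Next, set against B3LYP-D3(BJ)/def2-SVP, PBE0-D3(BJ)/def2-TZVP//B3LYP-D3(BJ)/def2-SVP raises the barrier, counted from the reactant at its lowest located minimum, by 4.9 kcal/mol, both in electronic energy in the gas phase. Then, set against B3LYP-D3(BJ)/def2-SVP, ωB97X-D/def2-SVP//B3LYP-D3(BJ)/def2-SVP raises the barrier, counted from the reactant at its lowest located minimum, by 6.8 kcal/mol, both in electronic energy in the gas phase. For toluene, going from the gas phase to a conductor-like polarizable continuum model of toluene at B3LYP-D3(BJ)/def2-SVP, in electronic energy, moves the barrier, counted from the reactant at its lowest located minimum, by 0.1 kcal/mol, which counts as about the same, and going from the gas phase to the SMD (solvation model based on density) continuum model of toluene at B3LYP-D3(BJ)/def2-SVP, in electronic energy, moves the barrier, counted from the reactant at its lowest located minimum, by 0.1 kcal/mol, which counts as about the same. For acetonitrile, going from the gas phase to a conductor-like polarizable continuum model of acetonitrile at B3LYP-D3(BJ)/def2-SVP, in electronic energy, moves the barrier, counted from the reactant at its lowest located minimum, by 0.2 kcal/mol, which counts as about the same, and going from the gas phase to the SMD (solvation model based on density) continuum model of acetonitrile at B3LYP-D3(BJ)/def2-SVP, in electronic energy, moves the barrier, counted from the reactant at its lowest located minimum, by 0.1 kcal/mol, which counts as about the same.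

The step closes with a reaction energy of -46.9 kcal/mol in electronic energy between the minima at the two ends of the path at B3LYP-D3(BJ)/def2-SVP in the gas phase. The calculation also gives a reaction energy of -41.6 kcal/mol in electronic energy between the minima at the two ends of the path at ωB97M-V/def2-TZVP//B3LYP-D3(BJ)/def2-SVP in the gas phase. Separation yields a reaction energy of -38.6 kcal/mol in electronic energy between the separate, relaxed molecules of the two sides at ωB97M-V/def2-TZVP//B3LYP-D3(BJ)/def2-SVP in the gas phase. The blind forecast of -58.0 kcal/mol for the reaction energy in electronic energy between the separate, relaxed molecules of the two sides at ωB97M-V/def2-TZVP//B3LYP-D3(BJ)/def2-SVP in the gas phase came out 19.4 kcal/mol too low.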